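Question: for the addition of `[O:6]=[CH:3]C1CC1` to `[CH2:7]=[CH:1]/[CH:9]=[CH:2]/SC`, how high is the barrier at each level of theory applied to the same saddle point?

Answer: at the saddle point the reacting atoms C2, C9, C1, C7, C3 and O6 form a ring of six, and its shape is endo. The labelled reaction is `CS/[CH:2]=[CH:9]/[CH:1]=[CH2:7].C1CC1[CH:3]=[O:6]>>CS[C@H:2]1[CH:9]=[CH:1][CH2:7][C@@H:3](C2CC2)[O:6]1`. The four-carbon chain C2, C9, C1, C7 belongs to `CS/[CH:2]=[CH:9]/[CH:1]=[CH2:7]`, where C2 carries the methylthio group and C7 is the open methylene end. The pair C3 and O6 is the carbonyl group of `C1CC1[CH:3]=[O:6]`, and C3 carries the cyclopropyl ring. Two bonds form: C7-C3 is a new bond between carbons, and C2-O6 is a new bond between carbon and oxygen. Inside the chain, C7-C1 drops to a single bond, C9-C2 drops to a single bond, and C1-C9 rises to a double bond. In the carbonyl group, C3-O6 drops to a single bond. The product `CS[C@H]1C=CC[C@@H](C2CC2)O1` holds all six atoms in one ring.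

The saddle point and the minima on both sides were optimised at B3LYP-D3(BJ)/def2-SVP; every other level is a single point on those structures. What does the climb cost there, what does the step give back, and how does each number stand at the other levels?

As a convention, energies are given in electronic energy at B3LYP-D3(BJ)/def2-SVP in the gas phase, unless something else is named, and a barrier is counted from the separated molecules. At the geometry's own level the calculation finds a 19.4 kcal/mol barrier in electronic energy above the separated molecules at B3LYP-D3(BJ)/def2-SVP in the gas phase. The step ends with a -23.3 kcal/mol reaction energy in electronic energy between the separate, relaxed molecules of the two sides at B3LYP-D3(BJ)/def2-SVP in the gas phase.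

Next comes the level named without the dispersion term, which gives a 27.1 kcal/mol barrier in electronic energy above the separated molecules at B3LYP/6-31G(d)//B3LYP-D3(BJ)/def2-SVP in the gas phase. As for the shift, set against B3LYP-D3(BJ)/def2-SVP, B3LYP/6-31G(d)//B3LYP-D3(BJ)/def2-SVP raises the barrier, counted from the separated molecules, by 7.7 kcal/mol, both in electronic energy in the gas phase. Its companion number is a -13.5 kcal/mol reaction energy in electronic energy between the separate, relaxed molecules of the two sides at B3LYP/6-31G(d)//B3LYP-D3(BJ)/def2-SVP in the gas phase.

Then the triple-zeta basis set under the original functional: the single points yield a 22.5 kcal/mol barrier in electronic energy above the separated molecules at B3LYP-D3(BJ)/def2-TZVP//B3LYP-D3(BJ)/def2-SVP in the gas phase. Here, set against B3LYP-D3(BJ)/def2-SVP, B3LYP-D3(BJ)/def2-TZVP//B3LYP-D3(BJ)/def2-SVP raises the barrier, counted from the separated molecules, by 3.1 kcal/mol, both in electronic energy in the gas phase. For the two sides this means a -15.5 kcal/mol reaction energy in electronic energy between the separate, relaxed molecules of the two sides at B3LYP-D3(BJ)/def2-TZVP//B3LYP-D3(BJ)/def2-SVP in the gas phase.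

The remaining level changes the functional and keeps that basis set, with a 19.1 kcal/mol barrier in electronic energy above the separated molecules at PBE0-D3(BJ)/def2-TZVP//B3LYP-D3(BJ)/def2-SVP in the gas phase. The two sides are separated by a -25.1 kcal/mol reaction energy in electronic energy between the separate, relaxed molecules of the two sides at PBE0-D3(BJ)/def2-TZVP//B3LYP-D3(BJ)/def2-SVP in the gas phase. For the barrier, set against B3LYP-D3(BJ)/def2-SVP, PBE0-D3(BJ)/def2-TZVP//B3LYP-D3(BJ)/def2-SVP moves the barrier, counted from the separated molecules, by 0.3 kcal/mol, which counts as about the same, both in electronic energy in the gas phase.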